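`COc1ccc(/[CH:6]=[CH:5]/[CH2:8][N:9]=[N+:2]=[N-:3])cc1>>COc1ccc([C@H:6]([CH:5]=[CH2:8])[N:3]=[N+:2]=[N-:9])cc1`

`CC(C)(C)/[CH:6]=[CH:5]/[CH2:8][N:9]=[N+:2]=[N-:3]>>CC(C)(C)[C@@H:6]([CH:5]=[CH2:8])[N:3]=[N+:2]=[N-:9]`

The two reactions shown share their class: either one, taken from left to right as drawn, is a [3,3]-sigmatropic shift of an allylic azide (Winstein rearrangement).

The single change between the two structures is the group on C6: a 4-methoxyphenyl ring in the 4-methoxyphenyl member, a tert-butyl group in the tert-butyl member. Each reaction has one molecule on each side, and that is what a synthetic chemist reads first. On the left-hand side stands an open chain of three carbons: C6 is doubly bonded to C5, C5 is singly bonded to the methylene carbon C8, and C8 carries the azide through N9, with N2 in the middle of the azide and N3 at its free end. On the right-hand side, C6 carries the azide through N3, N9 is the free end, and C5 and C8 make up a vinyl group. In both members a new bond N3-C6 forms and N9-C8 breaks. C5-C6 drops to a single bond, and C8-C5 rises to a double bond. The changed group sits directly on C6, an atom whose bonds change, on both sides. On the left-hand side C5 and C8 stand between it and N9; on the right-hand side it shares C6 with N3. In the 4-methoxyphenyl member a ring carbon joins C6, and the methoxy group stands further off, para to that carbon. In the tert-butyl member the quaternary carbon joins C6.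

Two reaction energies within 1.0 kcal/mol of each other are too close to call; otherwise the more negative one is named as the lower; gas phase and electronic energy are common to the four reaction energies; a reaction energy is, for both members, the difference between the reactant and the product, each at its lowest located minimum, left-hand side subtracted from right-hand side; at neither level is a structure relaxed again: reactants and products stand as optimised at B3LYP-D3(BJ)/def2-SVP.

At B3LYP/def2-SVP the reaction energy of the 4-methoxyphenyl member is 6.3 kcal/mol and that of the tert-butyl member 1.8 kcal/mol; the tert-butyl member's reaction energy is the lower of the two, by 4.5 kcal/mol.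

At B3LYP-D3(BJ)/def2-SVP, 4.4 kcal/mol is computed as the reaction energy of the 4-methoxyphenyl member, 0.1 kcal/mol as that of the tert-butyl member: a difference of 4.3 kcal/mol, and the tert-butyl member lies lower.

Subtracting the 4-methoxyphenyl member's reaction energy from the tert-butyl member's gives the energy of a formal exchange: the tert-butyl member's reaction forwards, the 4-methoxyphenyl member's backwards.

As the level changes, the 4-methoxyphenyl member's reaction energy shifts by -1.9 kcal/mol, the tert-butyl member's by -1.7 kcal/mol: the difference goes from -4.5 kcal/mol to -4.3 kcal/mol, a change of 0.2 kcal/mol.

For this class the count runs over 107 pairs, which draw on 83 reactions: by size, reaction energies shift by 0.6 kcal/mol in the median and differences change by 0.4 kcal/mol; eight in ten differences change by no more than 0.9 kcal/mol; of 82 pairs with a lower member at B3LYP/def2-SVP, that member is still the lower at B3LYP-D3(BJ)/def2-SVP in 78, the other one in 1, and the call is too close in 3; the pairs counted for the class include this pair.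

Given a further pair from this class, the difference at B3LYP-D3(BJ)/def2-SVP can be put equal to the one at B3LYP/def2-SVP, a rule that is off by 0.9 kcal/mol or less eight times out of ten; the ranking is kept in 78 of 82 ranked pairs; one reaction energy alone shifts by 0.6 kcal/mol in the median, more than the 0.4 kcal/mol of a difference but short of double; what is measured is the change of level, not the error of either level.

This pair: a change of 0.2 kcal/mol in the difference, within the 0.9 kcal/mol that covers eight pairs in ten; at B3LYP/def2-SVP as at B3LYP-D3(BJ)/def2-SVP, the lower reaction energy belongs to the tert-butyl member.

How often such an estimate holds was counted on some computed cases of the class; for further cases it may hold less often.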